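`O=[C:5]1[CH:2]=[C:6](c2ccccc2)[C@H:8]1C1CC1`

A phenyl group sits on C6 and a cyclopropyl group sits on C8, and these two carbons are bonded to each other. C8 also carries one hydrogen and is a stereocentre, drawn with a fixed configuration. C2, the neighbour of C6 on the other side, carries one hydrogen. C5 carries the oxygen as a carbonyl group.

The starting material, `O=C1C=C(c2ccccc2)[C@H]1C1CC1`, is a ketone built on a four-membered ring of carbon atoms with one double bond in the ring. With labels it is `O=[C:5]1[CH:2]=[C:6](c2ccccc2)[C@H:8]1C1CC1`. Going round the ring, the carbonyl carbon C5 is joined to C2, C2 to C6, C6 to C8, and C8 back to C5. The ring double bond is C2-C6. The phenyl group therefore stands on an alkene carbon, and the cyclopropyl group stands on the saturated carbon bonded to the carbonyl carbon.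

The whole change is `O=[C:5]1[CH:2]=[C:6](c2ccccc2)[C@H:8]1C1CC1>>O=[C:5]=[CH:2]/[C:6](c1ccccc1)=[CH:8]/C1CC1`. The ring opens at one place: C5-C8 breaks. The other three ring bonds stay in place and change their order. C5-C2 rises to a double bond, C6-C8 rises to a double bond, and C2-C6 drops to a single bond.

The product, `O=[C:5]=[CH:2]/[C:6](=[CH:8]/C1CC1)c1ccccc1`, is an open chain running C5, C2, C6, C8. C5 now ends the chain as the centre of a ketene unit, doubly bonded to both the oxygen and C2. C2 keeps its hydrogen and links the ketene unit to C6. C6 keeps the phenyl group. C8 keeps its hydrogen and the cyclopropyl group, and it is now an alkene carbon. The phenyl and cyclopropyl rings stay intact.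

As drawn, this reaction is an electrocyclic ring opening of a cyclobutenone to a vinylketene; a card of that class is counted over 35 such reactions that we have computed ourselves, each with a path that joins its two ends; all of them are computed here along the path that forms the new stereogenic double bond in the (Z) form, start from a cyclobutenone with a group at position 4, and have an alkyl group as their varied group. At ωB97M-V/def2-TZVP//B3LYP-D3(BJ)/def2-SVP in the gas phase, all energies are electronic; a barrier counts from the minimum at the reactant end of the path. From 25.5 kcal/mol to 37.3 kcal/mol run the middle eight tenths of the card's barriers; the median of all is 31.8 kcal/mol. With each member left out in turn, the median of the others misses its barrier by 3.9 kcal/mol on the mean and comes within two kcal/mol for 34% of them. For this reaction the estimate, the median of the other members, is 32.0 kcal/mol. Calculated, the barrier is 26.8 kcal/mol. Among the card's barriers this one lies inside the span that holds eight of ten. The estimate is 5.2 kcal/mol too high; this miss is larger than the card's mean error, 3.9 kcal/mol. At the saddle point, for C5-C8 eight of ten of the card's reactions have 2.10 Å to 2.17 Å, the card estimates 2.12 Å, and the calculation gives 2.10 Å. Judged by how far the bond changes have come, the transition state is central.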